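`CC(C)[C:3](C)=[O:7].O=[CH:9][NH2:4]`

Seeing an amide with a hydrogen on its carbonyl carbon and one on its nitrogen, set against a plain ketone, the forecaster thought of both hydrogens crossing over in one motion. The forecaster pictured H9 going to the ketone carbon as something like a hydride, and it reasoned that H4 would go to the oxygen as a proton. With no catalyst at hand, the barrier should carry the cost of breaking two bonds to hydrogen while their replacements are only partly made. The forecaster argued that the alkyl groups on C3 push electron density toward the carbonyl group, so that C3 should be a less willing taker of H9 and the climb should be pushed up. The forecaster reasoned that the lone pair on nitrogen would help H9 to leave as the link from nitrogen to carbon tightens. For the shape of the saddle point it expected the hydride in mid-flight with a stretched new bond to C3, and it guessed that the proton would be closer to its new oxygen. The forecaster judged that the transition state would lie midway between the two sides.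

The structures themselves say this. The reaction is `CC(C)[C:3](C)=[O:7].O=[CH:9][NH2:4]>>CC(C)[CH:3](C)[OH:7].O=[C:9]=[NH:4]`, and partner A is `[NH2:4][CH:9]=O`, which bears N4, H9, H4 and C9, and partner B is `C[C:3](=[O:7])C(C)C`, which bears C3 and O7. C3-H9 forms and O7-H4 forms, while C9-H9 breaks and N4-H4 breaks. The carbon-oxygen bond C3-O7 drops to a single bond, and N4-C9 rises to a double bond, leaving `CC(C)C(C)O` and `N=C=O`. At the saddle point the reacting atoms form a ring of six atoms.

Take the geometry of that ring, starting with the hydrogen that travels from carbon to carbon. On the side it is leaving, the optimised structure has a C9-H9 distance of 1.36 Å at the transition state, against a C9-H9 distance of 1.12 Å at the reactant end of the path. On the side it is joining, the calculation finds a C3-H9 distance of 1.33 Å at the transition state. The forecast of 1.42 Å for C3-H9 came out 0.09 Å too long, which counts as a hit. The other hydrogen travels from nitrogen to oxygen. Its old bond shows an N4-H4 distance of 1.29 Å, and its new bond shows an O7-H4 distance of 1.18 Å. For this length, the forecast of 1.28 Å for O7-H4 came out 0.10 Å too long, which counts as a hit.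

How far has each bond come in terms of bonding? A word on the bookkeeping: the charges are IAO charges and the bond orders are of Wiberg's kind, in the IAO basis, at B3LYP-D3(BJ)/def2-SVP. On that count, C3-H9 has made 51% of its change in bond order at the transition state, and O7-H4 has made 51% of its change in bond order. For the two bonds being given up, C9-H9 has made 52% of its change in bond order, and N4-H4 has made 51% of its change in bond order. Over the whole set, the four forming and breaking bonds have made 51% of their change in bond order on average. As to where the saddle point lies, the blind forecast that the transition state would be central holds: the transition state is central.

What does it cost to get there? The convention comes in here: what follows is electronic energy at M06-2X/def2-TZVP on geometries from B3LYP-D3(BJ)/def2-SVP in the gas phase wherever nothing else is named, with each barrier counted from the separated molecules. Splitting the climb between the two molecules, the 54.9 kcal/mol of electronic energy to distort partner A, the 18.5 kcal/mol of electronic energy to distort partner B and the electronic interaction energy of -42.2 kcal/mol between them add up to the barrier of 31.2 kcal/mol in electronic energy above the separated molecules at B3LYP-D3(BJ)/def2-SVP in the gas phase. A second functional puts the climb at a barrier in electronic energy above the separated molecules at ωB97M-V/def2-TZVP//B3LYP-D3(BJ)/def2-SVP in the gas phase that comes to 40.2 kcal/mol. The reaction as a whole comes with a reaction energy of 2.9 kcal/mol in electronic energy between the separate, relaxed molecules of the two sides at M06-2X/def2-TZVP//B3LYP-D3(BJ)/def2-SVP in the gas phase. The saddle point then stands at a barrier in electronic energy above the separated molecules at M06-2X/def2-TZVP//B3LYP-D3(BJ)/def2-SVP in the gas phase that comes to 38.2 kcal/mol. The blind forecast of 38.0 kcal/mol for the barrier in electronic energy above the separated molecules at M06-2X/def2-TZVP//B3LYP-D3(BJ)/def2-SVP in the gas phase came out 0.2 kcal/mol too low, which counts as a hit.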